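In `C[C:3]#[N+:10][N-:6]/[CH:5]=[C:9](/C#N)[CH3:8]>>C/[CH:3]=[N:10]/[N:6]=[CH:5]\[C:9](C#N)=[CH2:8]`, H8-C3 has to form and H8-C8 has to break. H8 starts on C8, a methyl carbon attached to C9, and ends on C3, the carbon that carries the other methyl group. C9 also carries the cyano group. Counted from C8 along C9, C5, N6 and N10 to C3, the chain has six atoms. Along this chain the drawn bonds rearrange as well: C8-C9 rises to a double bond, C9-C5 drops to a single bond, C5-N6 rises to a double bond, and N10-C3, drawn triple on the left, is drawn double on the right. The reactant carries a positive formal charge on N10 and a negative one on N6, and the product carries formal charges on neither atom. The step drawn here, read from left to right, is a [1,6] shift of hydrogen from a methyl group, cis to the dipole on the far carbon of the vinyl group, to the nitrile carbon of an N-vinyl nitrile imine, giving an azine. This shift is one of two rival steps of this nitrile imine, and this calculation does not show it to beat the other, ring closure to a 4H-pyrazole.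

The saddle point and the minima on both sides were optimised at B3LYP-D3(BJ)/def2-SVP, and each other level below is a single point on those geometries. How high is the barrier for carrying H8 across to C3, and how far does that number differ from one level to the next? What does each level give for the energy between the two ends of the path? For the energies, unless the sentence names something else, read every energy as electronic energy at B3LYP-D3(BJ)/def2-SVP in the gas phase and every barrier as measured from the minimum at the reactant end of the path. The step has, in the calculation, a barrier that comes to 23.8 kcal/mol in electronic energy above the minimum at the reactant end of the path at B3LYP-D3(BJ)/def2-SVP in the gas phase, alongside a reaction energy of -15.3 kcal/mol in electronic energy between the minima at the two ends of the path at B3LYP-D3(BJ)/def2-SVP in the gas phase.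

The basis set is the first thing to change, with the functional kept. This single point gives a barrier that comes to 24.3 kcal/mol in electronic energy above the minimum at the reactant end of the path at B3LYP-D3(BJ)/def2-TZVP//B3LYP-D3(BJ)/def2-SVP in the gas phase, alongside a reaction energy of -16.4 kcal/mol in electronic energy between the minima at the two ends of the path at B3LYP-D3(BJ)/def2-TZVP//B3LYP-D3(BJ)/def2-SVP in the gas phase. From B3LYP-D3(BJ)/def2-SVP to B3LYP-D3(BJ)/def2-TZVP//B3LYP-D3(BJ)/def2-SVP the barrier, counted from the minimum at the reactant end of the path, moves by 0.5 kcal/mol: the two values count as about the same; both barriers are in electronic energy in the gas phase.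

The remaining levels keep that basis set and change the functional, one after another. The first of these functionals brings a barrier that comes to 28.7 kcal/mol in electronic energy above the minimum at the reactant end of the path at M06-2X/def2-TZVP//B3LYP-D3(BJ)/def2-SVP in the gas phase, alongside a reaction energy of -16.0 kcal/mol in electronic energy between the minima at the two ends of the path at M06-2X/def2-TZVP//B3LYP-D3(BJ)/def2-SVP in the gas phase. From B3LYP-D3(BJ)/def2-SVP to M06-2X/def2-TZVP//B3LYP-D3(BJ)/def2-SVP the barrier, counted from the minimum at the reactant end of the path, rises by 4.9 kcal/mol; both barriers are in electronic energy in the gas phase. The next functional in the series brings a barrier that comes to 26.3 kcal/mol in electronic energy above the minimum at the reactant end of the path at ωB97M-V/def2-TZVP//B3LYP-D3(BJ)/def2-SVP in the gas phase, alongside a reaction energy of -20.4 kcal/mol in electronic energy between the minima at the two ends of the path at ωB97M-V/def2-TZVP//B3LYP-D3(BJ)/def2-SVP in the gas phase. From B3LYP-D3(BJ)/def2-SVP to ωB97M-V/def2-TZVP//B3LYP-D3(BJ)/def2-SVP the barrier, counted from the minimum at the reactant end of the path, rises by 2.5 kcal/mol; both barriers are in electronic energy in the gas phase. The last level in the series brings a barrier that comes to 26.5 kcal/mol in electronic energy above the minimum at the reactant end of the path at ωB97X-D/def2-TZVP//B3LYP-D3(BJ)/def2-SVP in the gas phase, alongside a reaction energy of -17.5 kcal/mol in electronic energy between the minima at the two ends of the path at ωB97X-D/def2-TZVP//B3LYP-D3(BJ)/def2-SVP in the gas phase. From B3LYP-D3(BJ)/def2-SVP to ωB97X-D/def2-TZVP//B3LYP-D3(BJ)/def2-SVP the barrier, counted from the minimum at the reactant end of the path, rises by 2.7 kcal/mol; both barriers are in electronic energy in the gas phase.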